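`C[c:1]1[n:5][n:4](-c2ccc(Cl)cc2)[c:8](=O)[o:7]1>>C[C:1]#[N+:5][N-:4]c1ccc(Cl)cc1.O=[C:8]=[O:7]`

`C[c:1]1[n:5][n:4](-c2c(F)c(F)c(F)c(F)c2F)[c:8](=O)[o:7]1>>C[C:1]#[N+:5][N-:4]c1c(F)c(F)c(F)c(F)c1F.O=[C:8]=[O:7]`

One class holds both reactions shown: taken from left to right as drawn, either one is a loss of carbon dioxide from a 1,3,4-oxadiazol-2(3H)-one to a nitrile imine.

The two structures differ in one group: the substituent on N4 is a 4-chlorophenyl group in the 4-chlorophenyl member and a pentafluorophenyl group in the pentafluorophenyl member. The left-hand side of each reaction is a single molecule, a five-membered ring of C1, N5, N4, C8 and O7, with a carbonyl oxygen on C8. The right-hand side is two molecules: the nitrile imine, a chain that runs from C1 through N5 to N4, and carbon dioxide, which holds C8, O7 and the carbonyl oxygen. The same changes apply to both reactions. Two ring bonds are gone on the right-hand side, C1-O7 and N4-C8, and no bond joins a pair of atoms that were unbonded on the left-hand side. C1-N5 is drawn as a triple bond in the nitrile imine. C8-O7 rises to a double bond in carbon dioxide. N5 bears a formal positive charge on the right-hand side, and N4 a formal negative charge. The changed group sits directly on N4, an atom whose bond to C8 breaks. On the left-hand side N4 is a ring atom; on the right-hand side it is the negatively charged end of the chain. The halogen atoms stand on the phenyl ring, away from the atoms whose bonds change.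

Neither kind of energy has structures of its own: structures and harmonic frequencies are those of B3LYP-D3(BJ)/def2-SVP; a reaction energy is, for both members, the difference between the separate, relaxed molecules of the two sides, left-hand side subtracted from right-hand side; two reaction energies within 1.0 kcal/mol of each other are too close to call; otherwise the more negative one is named as the lower; neither the level nor the medium changes: each number is a reaction energy at B3LYP-D3(BJ)/def2-SVP in the gas phase; each free energy is that of ideal gases at 1 atm and 298.15 K; two product molecules have more free motion than the one reactant had, and only the free energy counts that gain of entropy.

In electronic energy the reaction energy of the 4-chlorophenyl member is 44.4 kcal/mol and that of the pentafluorophenyl member 39.4 kcal/mol; the pentafluorophenyl member's reaction energy is the lower of the two, by 5.0 kcal/mol.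

The reaction energies in free energy are 28.0 kcal/mol (the 4-chlorophenyl member) and 22.0 kcal/mol (the pentafluorophenyl member): a difference of 6.0 kcal/mol, and the pentafluorophenyl member lies lower.

The difference, the pentafluorophenyl member's reaction energy less the 4-chlorophenyl member's, is itself a reaction energy: that of a formal exchange, the pentafluorophenyl member's reaction run forwards and the 4-chlorophenyl member's run backwards.

The shifts from electronic energy to free energy are -16.4 kcal/mol (the 4-chlorophenyl member) and -17.4 kcal/mol (the pentafluorophenyl member); the difference between the two changes by 1.0 kcal/mol, from -5.0 kcal/mol to -6.0 kcal/mol.

Within the class (86 counted pairs from 41 reactions), the median shift of a reaction energy is 16.4 kcal/mol in size, the median change of a difference 0.3 kcal/mol; eight in ten differences change by 0.7 kcal/mol or less; a lower member can be named in electronic energy in 49 pairs: in free energy the same member is lower in 44, the other in none, and the call is too close in 5; this pair was itself counted.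

If the pair is a new one of this class, carry the difference in electronic energy over unchanged; eight times out of ten the difference in free energy lies within 0.7 kcal/mol of that; the ranking is kept in 44 of 49 ranked pairs; the 0.3 kcal/mol of a difference compares with 16.4 kcal/mol for a reaction energy on its own: at least double; the counts compare one setting with the other and give no verdict on the harmonic treatment.

In this pair the difference changes by 1.0 kcal/mol, outside the rule's 0.7 kcal/mol; in electronic energy as in free energy, the lower reaction energy belongs to the pentafluorophenyl member.

How often such an estimate holds was counted on some computed cases of the class; for further cases it may hold less often.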